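`FC(F)(F)/[CH:7]=[CH:8]/[CH:1]=[CH2:2].NC(=O)[CH:5]=[CH2:6]`

The ring in which the bonds change has six atoms, C1, C2, C5, C6, C7 and C8, and the reaction as drawn is `FC(F)(F)/[CH:7]=[CH:8]/[CH:1]=[CH2:2].NC(=O)[CH:5]=[CH2:6]>>NC(=O)[C@H:5]1[CH2:2][CH:1]=[CH:8][C@H:7](C(F)(F)F)[CH2:6]1`. The step drawn here, read from left to right, is a Diels-Alder reaction. The trifluoromethyl group is carried by C7 and the carbamoyl group by C5. Two bonds form, C2-C5 and C7-C6. C1-C8 rises to a double bond. C2-C1 drops to a single bond, C8-C7 drops to a single bond and C5-C6 drops to a single bond. The saddle point in question is the exo one, and in it the amide carbonyl group is s-cis to the C5-C6 double bond.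

Ask how high this step is, and one saddle point hands you several answers. What is the number to begin with? What becomes of it as the kind of energy changes? And from which starting point is it counted?

A reference has to be named before any number can stand. Energies are given in electronic energy at ωB97M-V/def2-TZVP//B3LYP-D3(BJ)/def2-SVP in the gas phase, unless something else is named, and a barrier is counted from the separated molecules. On that footing the step has a barrier of 16.8 kcal/mol in electronic energy above the separated molecules at ωB97M-V/def2-TZVP//B3LYP-D3(BJ)/def2-SVP in the gas phase.

Now go through the kinds of energy, one at a time. Zero-point energy comes first, and the saddle point then has a barrier of 18.8 kcal/mol in electronic energy with zero-point energy above the separated molecules at ωB97M-V/def2-TZVP//B3LYP-D3(BJ)/def2-SVP in the gas phase. Enthalpy is next, with a barrier of 17.9 kcal/mol in enthalpy above the separated molecules at ωB97M-V/def2-TZVP//B3LYP-D3(BJ)/def2-SVP in the gas phase. Free energy brings us to a barrier of 32.3 kcal/mol in free energy (harmonic, 1 atm) above the separated molecules at ωB97M-V/def2-TZVP//B3LYP-D3(BJ)/def2-SVP in the gas phase.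

The treatment of low modes after Grimme gives each vibration an entropy between that of a harmonic oscillator and that of a free rotor, the softer the vibration the closer to the rotor, while zero-point energy and enthalpy stay harmonic. With that treatment the calculation has a barrier of 33.0 kcal/mol in free energy (low modes after Grimme, 1 atm) above the separated molecules at ωB97M-V/def2-TZVP//B3LYP-D3(BJ)/def2-SVP in the gas phase. The standard state comes last, and the harmonic treatment then gives a barrier of 30.4 kcal/mol in free energy (harmonic, 1 M) above the separated molecules at ωB97M-V/def2-TZVP//B3LYP-D3(BJ)/def2-SVP in the gas phase. The Grimme treatment, on the same standard state, gives a barrier of 31.1 kcal/mol in free energy (low modes after Grimme, 1 M) above the separated molecules at ωB97M-V/def2-TZVP//B3LYP-D3(BJ)/def2-SVP in the gas phase.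

So far every count has started from the separated molecules. The two partners also form a complex, and that minimum is a starting point of its own. From there the step has a barrier of 19.4 kcal/mol in electronic energy above the complex of the two partners at ωB97M-V/def2-TZVP//B3LYP-D3(BJ)/def2-SVP in the gas phase. The free energy from the same minimum comes to a barrier of 24.5 kcal/mol in free energy (harmonic, 1 atm) above the complex of the two partners at ωB97M-V/def2-TZVP//B3LYP-D3(BJ)/def2-SVP in the gas phase.

How far apart do the two starting points lie? Counted from the complex of the two partners the barrier in electronic energy at B3LYP-D3(BJ)/def2-SVP in the gas phase is 6.2 kcal/mol higher than counted from the separated molecules. The depth of the complex is no sharp number here: in a double-zeta basis close partners borrow each other's basis functions, and that lowers both the complex and the transition state by a few kcal/mol against the separated molecules.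

The path ends at the six-membered ring `NC(=O)[C@H:5]1[CH2:2][CH:1]=[CH:8][C@H:7](C(F)(F)F)[CH2:6]1`, with its double bond between C1 and C8. The step has a reaction energy of -41.9 kcal/mol in electronic energy between the minima at the two ends of the path at B3LYP-D3(BJ)/def2-SVP in the gas phase. The calculation also finds a reaction energy of -45.6 kcal/mol in electronic energy between the minima at the two ends of the path at ωB97M-V/def2-TZVP//B3LYP-D3(BJ)/def2-SVP in the gas phase.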